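`CC[C:7]#[CH:9].C[BH:8]C`

The bonds to make are C9-B8 and C7-H8, and the bond to break is B8-H8, in the step as drawn: `CC[C:7]#[CH:9].C[BH:8]C>>CC/[CH:7]=[CH:9]/[B:8](C)C`. The step drawn here, read from left to right, is a hydroboration of an alkyne by a free monomeric borane, boron and hydrogen adding to one side over four centres. On the left stand two molecules. One is a terminal alkyne of four carbons, whose triple bond C9-C7 joins the chain end C9 to C7, and C7 carries the ethyl group. The other is dimethylborane, in which boron B8 holds the hydrogen H8 and two methyl groups. On the right stands one molecule, an alkenyl dimethylborane. Its new C9-B8 bond joins boron to the terminal carbon of the former alkyne, and its new C7-H8 bond places the hydrogen on the carbon bearing the ethyl group. The B8-H8 bond is gone from this side. C9-C7 is drawn as a double bond here. The ethyl group on C7 and the boron on C9 stand trans across it, as drawn. Throughout this class two molecules become one; the geometries, the harmonic frequencies and the energies all come from one level, B3LYP-D3(BJ)/def2-SVP in the gas phase; a reaction energy here is the product side's energy less the reactant side's, taken between the separate, relaxed molecules of the two sides; free energies are for ideal gases at 298.15 K, each species at 1 atm. This step has an electronic reaction energy of -53.6 kcal/mol; in free energy it stands at -38.7 kcal/mol: a correction of +14.9 kcal/mol. +11.1 kcal/mol is the entropy term by itself: two freely moving molecules have become one, which trades translation and rotation for vibration; the rest of the correction, +3.8 kcal/mol, is zero-point energy and thermal enthalpy. Leaving the class aside and counting all 22,021 computed steps in which two molecules become one, none larger than 28 non-hydrogen atoms, the median of the corrections is +18.1 kcal/mol and four in five fall between +16.1 kcal/mol and +19.7 kcal/mol; without a class to go by, the estimate is the electronic reaction energy plus 18.1 kcal/mol, give or take 2.0 kcal/mol. That count is mostly of cycloadditions, though, and a whole class of any kind can lie outside its margin, often at about 15 kcal/mol. In this one class 104 steps are counted: median correction +15.4 kcal/mol, four fifths of them between +13.8 kcal/mol and +16.6 kcal/mol; this step's own correction lies inside that range. Knowing the class sharpens the estimate: add 15.4 kcal/mol to the electronic reaction energy of a further step to reach the one in free energy, margin 1.6 kcal/mol (how far that range reaches from its median); neither margin says how accurate a reaction energy is at this level: each measures the spread of the correction. For this step the count of molecules alone leads to -35.5 kcal/mol, the calculation to -38.7 kcal/mol: a gap of 3.2 kcal/mol, outside the count's margin of 2.0 kcal/mol. The class's rule, worked likewise: -53.6 kcal/mol plus 15.4 kcal/mol gives -38.2 kcal/mol, 0.5 kcal/mol from the computed -38.7 kcal/mol, inside the class's margin of 1.6 kcal/mol; on this step the class's rule is the closer of the two.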